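`N#CC[N:1]=[N+:6]=[N-:2].CC/[CH:5]=[CH:3]\C>>CC[C@H:5]1[N:2]=[N:6][N:1](CC#N)[C@H:3]1C`

`N#CC[N:1]=[N+:6]=[N-:2].CO/[CH:5]=[CH:3]\C>>CO[C@H:5]1[N:2]=[N:6][N:1](CC#N)[C@H:3]1C`

The two reactions shown share their class: either one, taken from left to right as drawn, is a 1,3-dipolar cycloaddition of an azide to an alkene.

Both the ethyl member and the methoxy member start from one azide, in which N6 stands between N1 and N2 and N1 carries the cyanomethyl group. Both also start from an alkene whose double bond joins C3 to C5, with a methyl group on C3. The left-hand side of each reaction holds these two separate molecules; the right-hand side holds one molecule with a ring of five atoms: C3, C5, N2, N6 and N1.

The right-hand side has two bonds that the left-hand side lacks, N1-C3 and N2-C5. C3-C5 drops to a single bond, and N1-N6 drops to a single bond. No pair of atoms bonded on the left-hand side is parted on the right-hand side. The formal charges drawn on N6 and N2 are gone, and C3 and C5 are drawn as stereocentres.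

The one group that is changed stands on C5: an ethyl group in the ethyl member, a methoxy group, bound through its oxygen, in the methoxy member. On the left-hand side it sits on an alkene carbon, directly on an atom whose bonds change. On the right-hand side it sits on that same atom, now a ring carbon bonded to C3 and N2.

Both reaction energies are defined alike: the difference between the separate, relaxed molecules of the two sides, with the left-hand side subtracted; lower means more negative or less positive, and a lower member is named only where the two differ by more than 1.0 kcal/mol; gas phase and electronic energy are common to the four reaction energies; the structures of reactants and products were optimised once, at B3LYP-D3(BJ)/def2-SVP, and both levels use them.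

At M06-2X/def2-TZVP, -33.0 kcal/mol is computed as the reaction energy of the ethyl member, -31.5 kcal/mol as that of the methoxy member; the ethyl member's reaction energy is the lower of the two, by 1.5 kcal/mol.

At ωB97M-V/def2-TZVP the ethyl member shows a reaction energy of -36.0 kcal/mol, the methoxy member one of -34.8 kcal/mol; the ethyl member's reaction energy is the lower of the two, by 1.2 kcal/mol.

Subtracting the ethyl member's reaction energy from the methoxy member's gives the energy of a formal exchange: the methoxy member's reaction forwards, the ethyl member's backwards.

As the level changes, the ethyl member's reaction energy shifts by -3.0 kcal/mol, the methoxy member's by -3.3 kcal/mol; the difference between the two changes by 0.3 kcal/mol, from +1.5 kcal/mol to +1.2 kcal/mol.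

From 505 reactions of this class 490 pairs were formed and counted: the median sizes are 3.4 kcal/mol for the shift of a reaction energy and 0.2 kcal/mol for the change of a difference; in eight pairs out of ten the change stays at 0.4 kcal/mol or less; ranking is possible at M06-2X/def2-TZVP for 333 pairs: at ωB97M-V/def2-TZVP the ranking comes out the same in 317, opposite in none, too close to call in 16; this pair was itself counted.

If the pair is a new one of this class, the difference at ωB97M-V/def2-TZVP can be put equal to the one at M06-2X/def2-TZVP, a rule that is off by 0.4 kcal/mol or less eight times out of ten; the lower member stays the lower in 317 of 333 pairs that can be ranked; single reaction energies are shifted at least twice as much, 3.4 kcal/mol against 0.2 kcal/mol in the median; whether either level is right in itself, these counts do not say.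

This pair's own difference changes by 0.3 kcal/mol between the two settings, within the rule's 0.4 kcal/mol; the ranking is the same both times: the ethyl member lies lower at M06-2X/def2-TZVP and at ωB97M-V/def2-TZVP.

How often such an estimate holds was counted on some computed cases of the class; for further cases it may hold less often.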